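Which groups sit on or next to the reacting atoms of `CC(=O)[C:3]#[N+:8][O-:7].N#CC[CH:6]=[CH2:2]>>CC(=O)[C:3]1=[N:8][O:7][CH2:2][C@H:6]1CC#N`? On the left, C3 bears an acetyl group, with the carbonyl carbon bonded directly to C3. On the right, C6 bears one hydrogen and a cyanomethyl group, so a methylene carbon stands between C6 and the cyano group. C2 is a bare methylene end with two hydrogens.

As drawn, from left to right, this step is a 1,3-dipolar cycloaddition of a nitrile oxide to an alkene.

What do the reacting atoms look like in each molecule? In `CC(=O)[C:3]#[N+:8][O-:7]` they form a linear-drawn chain of three: C3 is triple-bonded to N8, and N8 is bonded to O7. N8 carries a formal positive charge and O7 a formal negative charge. In `[CH2:2]=[CH:6]CC#N` the reacting pair is the double bond between C6 and C2.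

Which new bonds join the two molecules? Two bonds form. C3-C6 joins the carbon bearing the acetyl group to the alkene carbon bearing the cyanomethyl group, and O7-C2 joins the oxygen to the methylene end.

What becomes of the bonds already there? C3-N8 drops to a double bond, and C6-C2 drops to a single bond. N8 and O7 remain bonded to each other and lose their formal charges. The acetyl and cyano groups take part in no bond change.

What shape do the reacting atoms take at the saddle point? C3, N8, O7, C2 and C6 form a ring of five atoms there.

What is new in `CC(=O)[C:3]1=[N:8][O:7][CH2:2][C@H:6]1CC#N`? It holds a ring of five atoms, with oxygen and nitrogen as neighbours. C3 keeps its acetyl group, and C6 is now a stereocentre carrying hydrogen and the cyanomethyl group.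

Both barriers are electronic energies in the gas phase, counted from the separated molecules, on geometries from B3LYP-D3(BJ)/def2-SVP. +5.1 kcal/mol: by so much this step's barrier moves from B3LYP-D3(BJ)/def2-SVP, 5.2 kcal/mol, to ωB97M-V/def2-TZVP, 10.3 kcal/mol. The 1,453 steps of its class computed alike show +4.9 kcal/mol in the median for that change, eight of ten between +3.8 kcal/mol and +5.7 kcal/mol: this step lies inside that span. In eight of ten or more of these steps the class's median, added to the barrier at B3LYP-D3(BJ)/def2-SVP, gave the barrier at ωB97M-V/def2-TZVP to within 1.1 kcal/mol: on a next step of the class computed alike allow for that much. On this step itself 5.2 kcal/mol with the median added gives 10.1 kcal/mol, 0.2 kcal/mol from the 10.3 kcal/mol at ωB97M-V/def2-TZVP: within that allowance.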